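`CCO[B:3](OCC)[CH:9]1[CH:1]=[CH:4][CH:5]=[CH:2]1`

Start at the boron of the drawing: B3 carries two ethoxy groups through oxygen and is joined to one ring carbon, C9, in `CCO[B:3](OCC)[CH:9]1[CH:1]=[CH:4][CH:5]=[CH:2]1>>CCO[B:3](OCC)[CH:1]1[CH:9]=[CH:2][CH:5]=[CH:4]1`. As drawn, from left to right, this step is a [1,5]-sigmatropic shift of a boryl group around a cyclopentadiene ring. The molecules on the two sides of this step are the same, though atoms have changed places: the step is degenerate. In the reactant, C9 is the one saturated carbon of the five-membered ring: it bears B3 and a hydrogen, and its ring neighbours are C1 and C2. The ring holds two double bonds, C1-C4 and C5-C2, joined through the single bond C4-C5. C1 is a doubly bonded carbon with one hydrogen, directly next to the carbon that bears boron, and it is the atom that receives boron. The bond B3-C9 breaks and the new bond B3-C1 forms. C9-C2 rises to a double bond and C4-C5 rises to a double bond, while C1-C4 drops to a single bond and C5-C2 drops to a single bond. C1 is now the saturated ring carbon, bearing B3 and a hydrogen, and C9 is a doubly bonded ring carbon with a hydrogen. Both barriers are electronic energies in the gas phase, counted from the reactant at its lowest located minimum, on geometries from B3LYP-D3(BJ)/def2-SVP. At B3LYP/def2-SVP this step's barrier is 15.7 kcal/mol, at B3LYP-D3(BJ)/def2-SVP 15.9 kcal/mol: a move by +0.2 kcal/mol. Of its class 92 steps are computed alike: for them that move has a median of +0.1 kcal/mol, and eight of ten lie between -0.9 kcal/mol and +0.8 kcal/mol: this step lies inside that span. Little comes from the class's median move, +0.1 kcal/mol, so look to the allowance; for a next step of this class computed alike, add the class's median to its barrier at B3LYP/def2-SVP and allow 1.0 kcal/mol either way for the barrier at B3LYP-D3(BJ)/def2-SVP: it held in eight of ten or more of these steps. 0.2 kcal/mol is this step's miss with nothing added, 0.1 kcal/mol its miss with the median added (15.7 kcal/mol gives 15.8 kcal/mol, against 15.9 kcal/mol at B3LYP-D3(BJ)/def2-SVP); the second is within the allowance. The 92 steps counted do not include this step.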